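`COc1ccc([C:3](/[CH:5]=[CH:1]\[CH3:4])=[O:9])cc1>>COc1ccc(/[C:3](=[CH:5]/[CH:1]=[CH2:4])[OH:9])cc1`

`N#C[C:3](/[CH:5]=[CH:1]\[CH3:4])=[O:9]>>N#C/[C:3](=[CH:5]/[CH:1]=[CH2:4])[OH:9]`

The two reactions shown share their class: either one, taken from left to right as drawn, is a [1,5] sigmatropic shift of hydrogen from a methyl group, cis to the carbonyl group, to the oxygen of an enone or enal, giving a dienol.

The reacting chain is the same in the 4-methoxyphenyl member and the cyano member: C4, C1, C5 and C3 in a row, with O9 on C3 and H4 on C4. On the left-hand side of each reaction stands the carbonyl compound: C4 is a methyl carbon carrying H4, C1 and C5 share a double bond, and C3 is doubly bonded to O9. On the right-hand side stands the dienol, with a hydroxyl group at C3 and a methylene end at C4. The H4-O9 bond is a new bond, and the H4-C4 bond breaks. The C4-C1 bond rises to a double bond, and so does the C5-C3 bond. The C1-C5 bond drops to a single bond, as does the C3-O9 bond. The one group that changes sits on C3, on both sides of the reaction, and C3 is an atom whose bonds change. In the 4-methoxyphenyl member a ring carbon is bonded to C3, and the methoxy group sits on the ring carbon opposite, away from every atom whose bonds change. In the cyano member the carbon of the cyano group is bonded to C3.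

For both members the reaction energy is taken between the reactant and the product, each at its lowest located minimum, right-hand side less left-hand side; neither the kind of energy nor the level changes: each number is an electronic reaction energy at B3LYP-D3(BJ)/def2-SVP; which member has the lower, that is the more negative, reaction energy is said only for differences above 1.0 kcal/mol; in the solvent model no structure is relaxed again: reactants and products stand as optimised in the gas phase.

The 4-methoxyphenyl member has a reaction energy of 10.7 kcal/mol in the gas phase, the cyano member one of 6.2 kcal/mol, so that the cyano member lies 4.5 kcal/mol lower.

In a conductor-like polarizable continuum model of toluene the reaction energy of the 4-methoxyphenyl member is 10.2 kcal/mol and that of the cyano member 5.3 kcal/mol: a difference of 4.9 kcal/mol, and the cyano member lies lower.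

The difference, the cyano member's reaction energy less the 4-methoxyphenyl member's, is itself a reaction energy: that of a formal exchange, the cyano member's reaction run forwards and the 4-methoxyphenyl member's run backwards.

As the medium changes, the 4-methoxyphenyl member's reaction energy shifts by -0.5 kcal/mol, the cyano member's by -0.9 kcal/mol; the difference was -4.5 kcal/mol and becomes -4.9 kcal/mol: a change of 0.4 kcal/mol.

Within the class (148 counted pairs from 120 reactions), one reaction energy shifts by 0.5 kcal/mol and a pair's difference by 0.2 kcal/mol (median sizes); in eight pairs out of ten the difference changes by 0.4 kcal/mol at most; 89 pairs can be ranked in the gas phase, and in the conductor-like model of toluene the ranking is unchanged in 86, reversed in none and lost, as too close, in 3; the pairs counted for the class include this pair.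

If a further pair from the class is to be judged, the difference in the gas phase serves as the estimate in the conductor-like model of toluene, to within 0.4 kcal/mol eight times out of ten; the lower member stays the lower in 86 of 89 pairs that can be ranked; a difference changes by 0.2 kcal/mol in the median, a reaction energy on its own shifts by 0.5 kcal/mol: at least twice as much; the counts compare one setting with the other and give no verdict on the continuum model.

The rule, applied to this pair, misses by 0.4 kcal/mol, within the 0.4 kcal/mol allowed; the cyano member stays the lower member, in the gas phase and in the conductor-like model of toluene.

How often such an estimate holds was counted on some computed cases of the class; for further cases it may hold less often.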